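A: Start with the drawing. The ring of `CC(C)C[C:7]1=[CH:9][CH2:5][S:3](=O)(=O)[CH2:8]1` has five atoms. S3 carries two oxygens and stands between the methylene carbons C5 and C8, C7 and C9 share the double bond, and C7 bears the isobutyl group.

B: What has to change on the way to `C=CC(=C)CC(C)C` and `O=S=O`?

A: C5-S3 and C8-S3 break. C5-C9 rises to a double bond, C7-C8 rises to a double bond, and C9-C7 drops to a single bond.

B: How high would one put the barrier from the structures alone?

A: The forecaster reasoned that electron withdrawal by the sulfonyl oxygens would weaken the carbon-sulfur bonds. It expected the isobutyl group to lower the barrier only slightly. The forecaster concluded that the ring opening should stay accessible. It thought an electronic-energy barrier should sit a little above a thermal activation energy, with zero-point corrections absent.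

B: And the energy balance of the step?

A: The forecaster reasoned that losing two carbon-sulfur single bonds would outweigh the new carbon-carbon pi bond and the strong sulfur-oxygen bonding of free sulfur dioxide. It expected the electronic energy of the fragmentation to end uphill.

B: Then the numbers, with their convention first.

A: For this step, the level is ωB97M-V/def2-TZVP//B3LYP-D3(BJ)/def2-SVP in the gas phase and the energies are given in electronic energy, unless something else is named; a barrier is counted from the reactant at its lowest located minimum. The calculation gives a barrier of 34.7 kcal/mol in electronic energy above the reactant at its lowest located minimum at ωB97M-V/def2-TZVP//B3LYP-D3(BJ)/def2-SVP in the gas phase. The blind forecast of 35.0 kcal/mol for the barrier in electronic energy above the reactant at its lowest located minimum at ωB97M-V/def2-TZVP//B3LYP-D3(BJ)/def2-SVP in the gas phase was 0.3 kcal/mol too high, which counts as a hit. The two sides of the step are separated by a reaction energy of 19.2 kcal/mol in electronic energy between the separate, relaxed molecules of the two sides at ωB97M-V/def2-TZVP//B3LYP-D3(BJ)/def2-SVP in the gas phase. The blind forecast of 19.0 kcal/mol for the reaction energy in electronic energy between the separate, relaxed molecules of the two sides at ωB97M-V/def2-TZVP//B3LYP-D3(BJ)/def2-SVP in the gas phase was 0.2 kcal/mol too low, which counts as a hit.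

B: That barrier is bare electronic energy. What does the same saddle point give with vibrations counted?

A: The next kind of energy yields a barrier of 32.7 kcal/mol in electronic energy with zero-point energy above the reactant at its lowest located minimum at ωB97M-V/def2-TZVP//B3LYP-D3(BJ)/def2-SVP in the gas phase.

B: And the enthalpy of activation?

A: For this saddle point the calculation arrives at a barrier of 33.1 kcal/mol in enthalpy above the reactant at its lowest located minimum at ωB97M-V/def2-TZVP//B3LYP-D3(BJ)/def2-SVP in the gas phase. The enthalpy of activation is the heat taken up at constant pressure on going from the reactant to the transition state.

B: And free energy?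

A: The harmonic treatment yields a barrier of 32.0 kcal/mol in free energy (harmonic, 1 atm) above the reactant at its lowest located minimum at ωB97M-V/def2-TZVP//B3LYP-D3(BJ)/def2-SVP in the gas phase. Going from electronic energy to free energy (harmonic, 1 atm) at B3LYP-D3(BJ)/def2-SVP in the gas phase lowers the barrier, counted from the reactant at its lowest located minimum, by 2.7 kcal/mol.

B: What about the treatment of the low modes?

A: That version comes out as a barrier of 32.1 kcal/mol in free energy (low modes after Grimme, 1 atm) above the reactant at its lowest located minimum at ωB97M-V/def2-TZVP//B3LYP-D3(BJ)/def2-SVP in the gas phase.

B: Last, the standard state?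

A: The harmonic figure for the other standard state is a barrier of 32.0 kcal/mol in free energy (harmonic, 1 M) above the reactant at its lowest located minimum at ωB97M-V/def2-TZVP//B3LYP-D3(BJ)/def2-SVP in the gas phase. Its counterpart with the low modes treated is a barrier of 32.1 kcal/mol in free energy (low modes after Grimme, 1 M) above the reactant at its lowest located minimum at ωB97M-V/def2-TZVP//B3LYP-D3(BJ)/def2-SVP in the gas phase.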